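Let us start at the reactant end of the path, with every bond as it is drawn. On the board we have `C[O:8][C@@H:2](C)[CH2:9]CO`. The carbon C2 carries four things: the methoxy oxygen O8, a methyl group, the hydrogen H2, and the methylene carbon C9, which continues through another methylene to the hydroxyl group.

Now the products. One is `C[O+:8]=[C-:2]C`, where C2 has kept its methyl group and O8, and is drawn with a negative formal charge next to a positive one on O8. The other is `OC[CH3:9]`, ethanol, whose methyl end is the old C9 with the former H2 now attached.

So we can read the bookkeeping straight from the drawings. C2-C9 breaks. C2-H2 breaks. C9-H2 forms. The hydrogen moves from C2 to its neighbour C9 while these two carbons part, so C2, C9 and H2 make a three-membered ring at the transition state. O8 stands outside that ring, and the O8-C2 bond is drawn single on the left and double on the right.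

What do we want to know? Where on the path does the transition state lie? Which of the three ring bonds has come how far when we reach it? Does the path run in one go, or does it pause somewhere? And how high is the barrier?

Two conventions, so that we all read the same thing: by bond order is meant the Wiberg bond order in the IAO basis. And energies are given in electronic energy at B3LYP-D3(BJ)/def2-SVP in the gas phase, unless something else is named, and a barrier is counted from the minimum at the reactant end of the path.

We look at the very start of the stretch, and we ask where H2 sits and how long the carbon-carbon bond is there: 1% into the stretch of the path in which the bonds change, the electronic energy at B3LYP-D3(BJ)/def2-SVP in the gas phase stands at 36.8 kcal/mol above the minimum at the reactant end of the path; C9-H2 is 2.49 Å long (bond order 0.00), C2-H2 is 1.10 Å long (0.94), C2-C9 is 2.05 Å long (0.84).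

Next we want the top of the path. In the calculation the transition state comes at 40% of the stretch of the path in which the bonds change, and judged by how far the bond changes have come, the transition state is early. For the three ring bonds at that point, at the transition state, C2-C9 is further along than C9-H2, and at the transition state, C2-H2 is less advanced than C2-C9.

We can also mark where each bond passes its midpoint. For the carbon-carbon bond, C2-C9 reaches half of its change at 40% of the stretch of the path in which the bonds change. For the two bonds to the hydrogen, C2-H2 reaches half of its change at 45% of that stretch, and C9-H2 reaches half of its change at 45% of that stretch.

Now we step past the top and ask which carbon holds H2 there, and what is left between the two carbons: 51% into the stretch of the path in which the bonds change, the electronic energy at B3LYP-D3(BJ)/def2-SVP in the gas phase stands at 76.8 kcal/mol above the minimum at the reactant end of the path; C9-H2 is 1.14 Å long (bond order 0.68), C2-H2 is 1.47 Å long (0.27), C2-C9 is 2.44 Å long (0.23).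

Does anything interrupt the journey between the two ends? As to its form, the path runs in one stage.

That leaves the height. The path's own top corresponds to an 83.4 kcal/mol barrier in electronic energy above the minimum at the reactant end of the path at B3LYP-D3(BJ)/def2-SVP in the gas phase. Single-point energies on the same geometries yield an 89.2 kcal/mol barrier in electronic energy above the minimum at the reactant end of the path at ωB97M-V/def2-TZVP//B3LYP-D3(BJ)/def2-SVP in the gas phase.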